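`CC(C)(C1CCC1)[C:4]#[CH:6].C[S:1][OH:3]`

The bonds to make are C4-H3 and C6-S1, and the bond to break is O3-H3, in `CC(C)(C1CCC1)[C:4]#[CH:6].C[S:1][OH:3]>>CC(C)(C1CCC1)/[CH:4]=[CH:6]/[S@:1](C)=[O:3]`. As drawn, from left to right, this step is a syn addition of a sulfenic acid to an alkyne over five centres, giving the vinyl sulfoxide. On the left stand two molecules. One is a terminal alkyne, `[CH:6]#[C:4]C(C)(C)C1CCC1`, with C4 and C6 joined by a triple bond. C6 is the end carbon and carries one hydrogen, and C4 carries the alkyl group. That group is a carbon bearing two methyl groups and a four-membered ring. The other molecule is the sulfenic acid `C[S:1][OH:3]`: S1 carries a methyl group and O3, and O3 carries H3. On the right stands one molecule, `C[S@:1](=[O:3])/[CH:6]=[CH:4]/C(C)(C)C1CCC1`. H3 passes from O3 to C4, and C6 takes S1 as a new partner. C4-C6 is a double bond in the product, with C4 holding the former H3 and the alkyl group, and C6 holding its own hydrogen and S1. Across that double bond, S1 and the alkyl group are drawn trans. S1 carries three groups as drawn: the methyl group, O3 as a doubly bonded oxygen, and C6. The product is drawn with one defined configuration at S1. Both levels are run on one set of geometries, from B3LYP-D3(BJ)/def2-SVP; a reaction energy is the difference between the separate, relaxed molecules of the two sides; all energies are electronic energies in the gas phase. This step's reaction energy is -25.2 kcal/mol at B3LYP-D3(BJ)/def2-SVP and -31.4 kcal/mol at B3LYP-D3(BJ)/def2-TZVP, a shift of -6.2 kcal/mol. Among the 289 steps counted for this class, the median shift is -5.9 kcal/mol and eight of ten fall between -6.6 kcal/mol and -4.5 kcal/mol; this step is among those counted and lies inside that span. For a further step of this class, the class's rule gives that step's reaction energy at B3LYP-D3(BJ)/def2-TZVP as the one at B3LYP-D3(BJ)/def2-SVP less 5.9 kcal/mol, give or take 1.4 kcal/mol, that span's farthest reach from its median; that margin is on the change of level alone. On this step: -25.2 kcal/mol less 5.9 kcal/mol gives -31.1 kcal/mol; the calculation at B3LYP-D3(BJ)/def2-TZVP has -31.4 kcal/mol; the difference, 0.3 kcal/mol, is inside the margin.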